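`CC(C)(C)[S@:8](=[O:2])[S:5][CH2:7]c1cccc(F)c1`

What sits at the reacting atoms? S8 carries a tert-butyl group, is a stereocentre as drawn, and has a double bond to O2. S5 is the sulfur that joins S8 to C7. C7 is a benzylic methylene carbon: it bears H7, a second hydrogen and a phenyl ring with a fluorine at the meta position.

What is drawn from left to right? `CC(C)(C)[S@:8](=[O:2])[S:5][CH2:7]c1cccc(F)c1>>CC(C)(C)[S:8][OH:2].Fc1cccc([CH:7]=[S:5])c1`

As drawn, from left to right, this step is a syn elimination of a thiosulfinate over five centres, giving a thiocarbonyl compound and a sulfenic acid.

Which molecules stand on each side? The left side holds one molecule, the thiosulfinate `CC(C)(C)[S@](=O)SCc1cccc(F)c1`. The right side holds two: the sulfenic acid `CC(C)(C)SO` and the thiocarbonyl compound `Fc1cccc(C=S)c1`. All three are neutral as drawn.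

Which bonds are new and which are gone? One bond forms: H7-O2, between the hydrogen and the oxygen. Two bonds break: H7-C7, which takes the hydrogen from carbon, and S5-S8, which separates the two sulfur atoms and parts the molecule in two.

What becomes of the bonds that stay? C7-S5 rises to a double bond. S8-O2 drops to a single bond, and O2 is the hydroxyl oxygen of the sulfenic acid on the product side.

What shape do the reacting atoms take? At the transition state, H7, O2, S8, S5 and C7 form a ring of five atoms.

What becomes of the stereocentre? S8 is drawn with none on the product side.

Everything here is at B3LYP-D3(BJ)/def2-SVP in the gas phase, the geometries and harmonic frequencies too; throughout this class one molecule becomes two; both reaction energies are taken between the separate, relaxed molecules of the two sides, the reactant side's energy being taken off the product side's. The correction of this step is -1.8 kcal/mol: its reaction energy is 14.5 kcal/mol in electronic energy and 12.7 kcal/mol with zero-point energy. Zero-point energy is what vibrations hold even at absolute zero, and the correction is its change from the reactant side to the product side; two molecules made from one have fewer vibrations together than the one had. Whatever the class, over 8,900 computed steps in which one molecule becomes two, the largest with 27 non-hydrogen atoms, the median of the corrections is -3.7 kcal/mol and four in five fall between -5.0 kcal/mol and -2.4 kcal/mol; a step of an unknown class can go by the rule by the count of molecules: take 3.7 kcal/mol off its electronic reaction energy, with a margin of 1.3 kcal/mol. Within the class, over 96 counted steps, the correction has its median at -2.4 kcal/mol; -2.8 kcal/mol to -1.8 kcal/mol holds four of five; this step's own correction lies at the upper end of that range. The reaction energy with zero-point energy of a further step of this class is estimated as its electronic reaction energy less 2.4 kcal/mol, the margin being 0.6 kcal/mol, that range's farthest reach from its median, which covers at least four in five of the counted steps; what the margin covers is the correction's spread, not the error of a reaction energy. On this step, by the count of molecules alone, 14.5 kcal/mol less 3.7 kcal/mol gives 10.8 kcal/mol, which lies 1.9 kcal/mol from the computed 12.7 kcal/mol: outside the count's margin of 1.3 kcal/mol. The class's rule, worked likewise: 14.5 kcal/mol less 2.4 kcal/mol gives 12.1 kcal/mol, and that lies 0.6 kcal/mol from the computed 12.7 kcal/mol, inside the class's margin of 0.6 kcal/mol; on this step the class's rule is the closer of the two.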